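Look at what sits on the reacting atoms in `C/[N:8]=[C:1](C(F)(F)F)/[CH:9]=[CH:3]\[O:2][SiH:5](C)C>>C[N:8](/[C:1](C(F)(F)F)=[CH:9]\[CH:3]=[O:2])[SiH:5](C)C`. N8 carries a methyl group and is double-bonded to C1, and C1 carries the trifluoromethyl group. C1 is joined to C9, C9 is double-bonded to C3, and C3 carries O2. On O2 sits the silicon atom Si5, with two methyl groups and one hydrogen.

Now read the right-hand side. What has changed? Si5 sits on N8, and C3 is the one partner left to O2. So the N8-Si5 bond forms and the O2-Si5 bond breaks. Along the chain, C1-C9 rises to a double bond and C3-O2 rises to a double bond, while N8-C1 drops to a single bond and C9-C3 drops to a single bond. The step drawn here, read from left to right, is a 1,5-shift of a silyl group from oxygen to nitrogen.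

The saddle point and the minima on both sides were optimised at B3LYP-D3(BJ)/def2-SVP in gas phase, and every other level you meet here is a single point on those same geometries. So you have two questions. How high is the barrier of this step? And how far does that number differ from one level to the next?

Unless something else is named, an energy here is an electronic energy at B3LYP-D3(BJ)/def2-SVP in the gas phase, and a barrier is counted from the reactant at its lowest located minimum. The calculation finds a barrier of 4.9 kcal/mol in electronic energy above the reactant at its lowest located minimum at B3LYP-D3(BJ)/def2-SVP in the gas phase. For the two sides of the step, you get a reaction energy of 0.3 kcal/mol in electronic energy between the separate, relaxed molecules of the two sides at B3LYP-D3(BJ)/def2-SVP in the gas phase.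

Now take the other levels one at a time, and stay with the same basis set to begin with. Here the step has a barrier of 6.1 kcal/mol in electronic energy above the reactant at its lowest located minimum at B3LYP/def2-SVP//B3LYP-D3(BJ)/def2-SVP in the gas phase. Its two sides come to a reaction energy of 2.5 kcal/mol in electronic energy between the separate, relaxed molecules of the two sides at B3LYP/def2-SVP//B3LYP-D3(BJ)/def2-SVP in the gas phase. Going from B3LYP-D3(BJ)/def2-SVP to B3LYP/def2-SVP//B3LYP-D3(BJ)/def2-SVP, in electronic energy in the gas phase, raises the barrier, counted from the reactant at its lowest located minimum, by 1.1 kcal/mol.

What does another functional give on that same basis set? You get a barrier of 5.3 kcal/mol in electronic energy above the reactant at its lowest located minimum at ωB97X-D/def2-SVP//B3LYP-D3(BJ)/def2-SVP in the gas phase. The two sides come to a reaction energy of 0.3 kcal/mol in electronic energy between the separate, relaxed molecules of the two sides at ωB97X-D/def2-SVP//B3LYP-D3(BJ)/def2-SVP in the gas phase. Going from B3LYP-D3(BJ)/def2-SVP to ωB97X-D/def2-SVP//B3LYP-D3(BJ)/def2-SVP, in electronic energy in the gas phase, moves the barrier, counted from the reactant at its lowest located minimum, by 0.4 kcal/mol, which counts as about the same.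

And that same functional with a different basis set? Next comes a barrier of 6.6 kcal/mol in electronic energy above the reactant at its lowest located minimum at ωB97X-D/6-311+G(d,p)//B3LYP-D3(BJ)/def2-SVP in the gas phase. For the two sides, you have a reaction energy of 0.2 kcal/mol in electronic energy between the separate, relaxed molecules of the two sides at ωB97X-D/6-311+G(d,p)//B3LYP-D3(BJ)/def2-SVP in the gas phase. Going from B3LYP-D3(BJ)/def2-SVP to ωB97X-D/6-311+G(d,p)//B3LYP-D3(BJ)/def2-SVP, in electronic energy in the gas phase, raises the barrier, counted from the reactant at its lowest located minimum, by 1.7 kcal/mol.

One level remains, with a functional and a basis set of its own. Here you find a barrier of 4.7 kcal/mol in electronic energy above the reactant at its lowest located minimum at M06-2X/6-31G(d)//B3LYP-D3(BJ)/def2-SVP in the gas phase. The two sides come to a reaction energy of 0.9 kcal/mol in electronic energy between the separate, relaxed molecules of the two sides at M06-2X/6-31G(d)//B3LYP-D3(BJ)/def2-SVP in the gas phase. Going from B3LYP-D3(BJ)/def2-SVP to M06-2X/6-31G(d)//B3LYP-D3(BJ)/def2-SVP, in electronic energy in the gas phase, moves the barrier, counted from the reactant at its lowest located minimum, by 0.2 kcal/mol, which counts as about the same.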